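At the reactant end of the path every bond still stands as drawn on the left of this reaction: `Clc1ccc(/[CH:6]=[CH:3]/[CH2:5][B:8]2OCCO2)cc1>>Clc1ccc([C@H:6]([CH:3]=[CH2:5])[B:8]2OCCO2)cc1`. As drawn, from left to right, this step is a 1,3-borotropic shift of an allylboron compound.

Take the left side and read the chain from the aromatic end. C6 is the alkene carbon joined to the aromatic ring, and it carries one hydrogen. C3 is the middle carbon of the three-carbon chain, also with one hydrogen, and it is joined to C6 by the double bond, drawn trans. C5 is a methylene carbon, joined by single bonds to C3 and to the boron atom B8. The aromatic ring on C6 is a benzene ring with a chlorine atom para to the chain. B8 bears two oxygen atoms as well as C5, and these oxygens are tied to each other through a two-carbon bridge. This makes a cyclic boronic ester of ethylene glycol. The ring of this ester has five members.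

Now the right side. B8 sits on C6, which carries four different groups: the hydrogen, the aromatic ring, the boron ester and the chain carbon C3. The right side is drawn as a single mirror-image form at C6. C3 and C5 are now the alkene, and C5 is a terminal methylene carbon with its two hydrogens.

Between the two sides, one bond forms and one breaks: B8-C6 is the new bond, and B8-C5 breaks. The double bond changes place along the chain: C5-C3 rises to a double bond, and C3-C6 drops to a single bond. Each chain carbon keeps the hydrogens it started with. The chlorine, the aromatic ring and the ester ring come across as they are, the aromatic ring on C6 and the two oxygen atoms on B8.

That leaves the surroundings of the reacting atoms. On the left, the carbon holding boron is C5, which bears hydrogens and the chain. On the right, the carbon holding boron is C6, which bears a hydrogen, the chain and the aromatic ring. C3 stands between them on both sides, bonded to C5 and to C6, with its one hydrogen.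

At B3LYP-D3(BJ)/def2-SVP in the gas phase: electronic energies, counted from the minimum at the reactant end of the path; a bond's progress is the share made of its change in Wiberg bond order between the path's two ends. The barrier comes to 42.0 kcal/mol, the reaction energy to +6.1 kcal/mol. At the saddle point B8-C6 measures 1.83 Å (bond order 0.49) and B8-C5 measures 1.92 Å (bond order 0.44). There the two forming and breaking bonds have come 54% of their way on the mean; in its class, 52 steps computed alike, the median is 54% and eight of ten lie between 51% and 58%: this step lies inside that span. Up to a reaction energy of +5.4 kcal/mol, their median, these steps make up the less uphill half, with saddle points at a median of 53%; the other half at 54%: within a point of each other: in this class the two halves do not part; this step is of the more uphill half. Beside two other classes computed alike, from the most downhill on, each with its median reaction energy and the median of how far the bonds have come at its saddle points: 524 steps of the kind a 1,3-dipolar cycloaddition of a sulfine (a thiocarbonyl oxide) to an alkyne: -57.1 kcal/mol, 30%; 56 steps of the kind a 1,3-shift of a silyl group from carbon to oxygen: -7.7 kcal/mol, 54%; this step's own class, 52 steps: +5.4 kcal/mol, 54%. In this step's class the bonds have come within 4 points of the class's median in eight of ten or more of the steps: so much to allow for on a next step of the class. At the more reliable ωB97M-V/def2-TZVP the median reaction energy for the 1,3-dipolar cycloaddition of a sulfine to an alkyne would be about -49 kcal/mol in place of -57.1 kcal/mol.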